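In `F/[CH:5]=[CH:8]/[CH:3]=[CH2:2].c1cc(C[CH:4]=[O:7])co1>>F[C@@H:5]1[CH:8]=[CH:3][CH2:2][C@@H:4](Cc2ccoc2)[O:7]1` the bonds I have to make are C2-C4 and C5-O7. C2 is the methylene end of the diene `[CH2:2]=[CH:3]/[CH:8]=[CH:5]/F`, and C5 is its other end, the carbon that carries the fluorine. C4 and O7 are the aldehyde carbon and oxygen of `[O:7]=[CH:4]Cc1ccoc1`. The drawing marks no bond as broken outright, but the bookkeeping still shifts. C4-O7 drops to a single bond, C2-C3 drops to a single bond, C8-C5 drops to a single bond, and C3-C8 rises to a double bond. The atoms C2, C3, C8, C5, O7 and C4 then make up the six-membered ring of the drawn product `F[C@@H:5]1[CH:8]=[CH:3][CH2:2][C@@H:4](Cc2ccoc2)[O:7]1`. The five-membered ring with its own oxygen hangs on a methylene attached to C4 and is drawn alike on both sides.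

As drawn, from left to right, this step is a hetero-Diels-Alder reaction of a diene with a heterodienophile.

The saddle point and the minima on both sides were optimised at B3LYP-D3(BJ)/def2-SVP, and every other level here is a single point on those geometries. At that saddle point the reacting atoms form a ring of six atoms, and its shape is exo. A drawing leaves me with open questions. How high is the barrier? How far does that number differ when the same structures are taken to another level? What energy lies between the two sides at each level?

For the numbers that come, unless something else is named, an energy here is an electronic energy at B3LYP-D3(BJ)/def2-SVP in the gas phase and a barrier is counted from the separated molecules.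

I take the differences first, one functional after another, beginning with the level whose name starts like the geometry's own.

Set against B3LYP-D3(BJ)/def2-SVP, B3LYP/6-31G(d)//B3LYP-D3(BJ)/def2-SVP raises the barrier, counted from the separated molecules, by 7.6 kcal/mol; both barriers are in electronic energy in the gas phase.

Three levels share one functional and differ in basis set, and I read them one basis set after another. With the first of the three, set against B3LYP-D3(BJ)/def2-SVP, M06-2X/6-31G(d)//B3LYP-D3(BJ)/def2-SVP raises the barrier, counted from the separated molecules, by 1.2 kcal/mol; both barriers are in electronic energy in the gas phase. With the second, set against B3LYP-D3(BJ)/def2-SVP, M06-2X/6-311+G(d,p)//B3LYP-D3(BJ)/def2-SVP raises the barrier, counted from the separated molecules, by 3.8 kcal/mol; both barriers are in electronic energy in the gas phase. With the third, set against B3LYP-D3(BJ)/def2-SVP, M06-2X/def2-TZVP//B3LYP-D3(BJ)/def2-SVP raises the barrier, counted from the separated molecules, by 5.1 kcal/mol; both barriers are in electronic energy in the gas phase. One level remains, a functional of its own on the basis set of the geometry's level. There, set against B3LYP-D3(BJ)/def2-SVP, ωB97X-D/def2-SVP//B3LYP-D3(BJ)/def2-SVP raises the barrier, counted from the separated molecules, by 3.0 kcal/mol; both barriers are in electronic energy in the gas phase.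

Now the barriers themselves, in the same order. The starting figure is a 16.3 kcal/mol barrier above the separated molecules, in electronic energy at B3LYP-D3(BJ)/def2-SVP in the gas phase. The level named like it has a 23.9 kcal/mol barrier above the separated molecules, in electronic energy at B3LYP/6-31G(d)//B3LYP-D3(BJ)/def2-SVP in the gas phase. The first of the three shared-functional levels has a 17.5 kcal/mol barrier above the separated molecules, in electronic energy at M06-2X/6-31G(d)//B3LYP-D3(BJ)/def2-SVP in the gas phase. The second has a 20.1 kcal/mol barrier above the separated molecules, in electronic energy at M06-2X/6-311+G(d,p)//B3LYP-D3(BJ)/def2-SVP in the gas phase. The third has a 21.4 kcal/mol barrier above the separated molecules, in electronic energy at M06-2X/def2-TZVP//B3LYP-D3(BJ)/def2-SVP in the gas phase. The remaining level has a 19.3 kcal/mol barrier above the separated molecules, in electronic energy at ωB97X-D/def2-SVP//B3LYP-D3(BJ)/def2-SVP in the gas phase.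

That leaves the two ends of the step, read in the same order again. The calculation starts with a reaction energy that comes to -35.1 kcal/mol between the separate, relaxed molecules of the two sides, in electronic energy at B3LYP-D3(BJ)/def2-SVP in the gas phase. Next stands a reaction energy that comes to -28.6 kcal/mol between the separate, relaxed molecules of the two sides, in electronic energy at B3LYP/6-31G(d)//B3LYP-D3(BJ)/def2-SVP in the gas phase. The three levels with the shared functional have a reaction energy that comes to -42.0 kcal/mol between the separate, relaxed molecules of the two sides, in electronic energy at M06-2X/6-31G(d)//B3LYP-D3(BJ)/def2-SVP in the gas phase, then a reaction energy that comes to -37.9 kcal/mol between the separate, relaxed molecules of the two sides, in electronic energy at M06-2X/6-311+G(d,p)//B3LYP-D3(BJ)/def2-SVP in the gas phase. Their third member has a reaction energy that comes to -36.6 kcal/mol between the separate, relaxed molecules of the two sides, in electronic energy at M06-2X/def2-TZVP//B3LYP-D3(BJ)/def2-SVP in the gas phase. The list closes with a reaction energy that comes to -40.9 kcal/mol between the separate, relaxed molecules of the two sides, in electronic energy at ωB97X-D/def2-SVP//B3LYP-D3(BJ)/def2-SVP in the gas phase.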